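A: Start at the reactant end, the anion `N#CC[CH2:1][C:3](=[O:9])[N-:7][Cl:5]`. Its chain runs from the cyano group through two methylene carbons, the second of them C1, to C3. C3 is double-bonded to O9 and single-bonded to N7. N7 carries the negative charge and is joined to Cl5.

B: And the whole step as drawn?

A: Here it is: `N#CC[CH2:1][C:3](=[O:9])[N-:7][Cl:5]>>N#CC[CH2:1][N:7]=[C:3]=[O:9].[Cl-:5]`.

A: The step drawn here, read from left to right, is a Hofmann rearrangement of an N-haloamide anion to an isocyanate and a halide ion.

B: Read me the two sides. Which atoms change partners?

A: On the left C1 is joined to C3; on the right C1 is joined to N7, so C1-N7 forms and C1-C3 breaks. N7-Cl5 breaks as well, and Cl5 stands alone on the right as the chloride ion, with the negative charge.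

B: C3 and N7 are joined on both sides. What does the drawing do with that bond?

A: C3-N7 rises to a double bond. On the right C3 has two neighbours, N7 and O9, each joined to it by a double bond. The cyano group and the carbon next to it are drawn alike on both sides.

B: That makes two bonds that break and one that forms. On what terms do we read the path?

A: Energies are given in electronic energy at B3LYP-D3(BJ)/ma-def2-SVP (with p functions on hydrogen) in a conductor-like polarizable continuum model of water and a barrier is counted from the minimum at the reactant end of the path, unless something else is named; the geometries were optimised in that medium too. Bond orders are Wiberg bond orders in the IAO basis.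

B: Then walk it from the reactant end. What are the distances from N7 to C1 and to Cl5, and from C1 to C3?

A: 25% of the way along the stretch of the path in which the bonds change, the electronic energy at B3LYP-D3(BJ)/ma-def2-SVP (with p functions on hydrogen) in a conductor-like polarizable continuum model of water lies 14.0 kcal/mol above the minimum at the reactant end of the path; C1-N7 measures 2.18 Å (bond order 0.12), C1-C3 measures 1.61 Å (0.79), N7-Cl5 measures 2.29 Å (0.60).

B: Where does the transition state lie?

A: The transition state comes at 42% of the stretch of the path in which the bonds change. Early or late is judged here by the bond orders: on average the three forming and breaking bonds have come 47% of their way at the transition state (early under 40%, late over 60%), which makes it central; the place on the way, in per cent of the stretch, is a second measure.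

B: How high does it stand?

A: The calculation finds a barrier of 18.4 kcal/mol in electronic energy above the minimum at the reactant end of the path at B3LYP-D3(BJ)/ma-def2-SVP (with p functions on hydrogen) in a conductor-like polarizable continuum model of water. Beside it stands a barrier of 24.5 kcal/mol in electronic energy above the minimum at the reactant end of the path at ωB97M-V/def2-TZVP//B3LYP-D3(BJ)/ma-def2-SVP (with p functions on hydrogen) in a conductor-like polarizable continuum model of water.

B: At the transition state, how does N7-Cl5 stand against C1-N7 and C1-C3?

A: At the transition state, N7-Cl5 is further along than C1-N7, and at the transition state, C1-C3 is less advanced than N7-Cl5.

B: Do the bonds change together or one after the other?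

A: Along the path N7-Cl5 changes before C1-N7, and along the path C1-C3 lags behind N7-Cl5. The path runs in one stage.

B: What do C1-N7 and N7-Cl5 look like further on?

A: 49% of the way along the stretch of the path in which the bonds change, the electronic energy at B3LYP-D3(BJ)/ma-def2-SVP (with p functions on hydrogen) in a conductor-like polarizable continuum model of water lies 17.3 kcal/mol above the minimum at the reactant end of the path; C1-N7 measures 1.98 Å (bond order 0.41), C1-C3 measures 1.79 Å (0.45), N7-Cl5 measures 2.55 Å (0.17). At 49% of that stretch the path is not yet at its end: the energy there lies 60.8 kcal/mol above the minimum at the product end of the path. The step as a whole comes out with a reaction energy of -43.5 kcal/mol in electronic energy between the minima at the two ends of the path at B3LYP-D3(BJ)/ma-def2-SVP (with p functions on hydrogen) in a conductor-like polarizable continuum model of water. This step's reaction energy is better taken from ωB97M-V/def2-TZVP, which on the same geometries gives -36.3 kcal/mol.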